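What sits on the atoms that react? The step is drawn as `COc1ccc([C:10]2=[CH:11][C@@:3]3(F)[C:9](=O)[O:4][C@@H:5]2[CH:8]=[CH:1]3)cc1>>O=[C:9]=[O:4].COc1ccc(-[c:10]2[cH:5][cH:8][cH:1][c:3](F)[cH:11]2)cc1`. Bridgehead C3 carries a fluorine and is bonded to the carbonyl carbon C9. Bridgehead C5 carries a hydrogen and is bonded to the ring oxygen O4. C10, beside C5, carries the methoxyphenyl group and a double bond to C11.

What must change? The bonds C3-C9 and C5-O4 break. C9 and O4 leave as carbon dioxide, and the six carbons C1, C3, C11, C10, C5 and C8 remain as a benzene ring. As drawn, from left to right, this step is a retro-Diels-Alder loss of carbon dioxide from the bicyclic adduct of a 2-pyrone and an alkyne.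

How much should the step release? The forecaster reasoned that two single bonds in a rigid bicyclic frame would be traded for the two double bonds of carbon dioxide, a miscount, since one of those double bonds is already there in the reactant's carbonyl group. It also reasoned that a conjugated benzene ring would arise from two isolated alkenes. Both effects were expected to point the same way, toward a strongly negative reaction energy.

How high should the climb be? The forecaster thought the methoxyphenyl group on C10 would stabilise the transition state, along with its partial benzene character. The fluorine on C3 was thought to strengthen the adjacent bond a little, and that effect should stay small.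

How high is the barrier in the calculation? Energies are given in electronic energy at ωB97M-V/def2-TZVP//B3LYP-D3(BJ)/def2-SVP in the gas phase, unless something else is named, and a barrier is counted from the reactant at its lowest located minimum. The computed path has a barrier in electronic energy above the reactant at its lowest located minimum at ωB97M-V/def2-TZVP//B3LYP-D3(BJ)/def2-SVP in the gas phase that comes to 19.2 kcal/mol. The blind forecast of 27.0 kcal/mol for the barrier in electronic energy above the reactant at its lowest located minimum at ωB97M-V/def2-TZVP//B3LYP-D3(BJ)/def2-SVP in the gas phase came out 7.8 kcal/mol too high.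

Does the count have another start? The path begins at a minimum of its own. From that start, the calculation arrives at a barrier in electronic energy above the minimum at the reactant end of the path at ωB97M-V/def2-TZVP//B3LYP-D3(BJ)/def2-SVP in the gas phase that comes to 18.7 kcal/mol.

What does the level of theory do? On the geometries optimised at B3LYP-D3(BJ)/def2-SVP, the saddle point's and those of the minima on both sides, the barrier in electronic energy above the reactant at its lowest located minimum in the gas phase comes to 14.6 kcal/mol at B3LYP-D3(BJ)/def2-SVP, 13.9 kcal/mol at B3LYP-D3(BJ)/6-31G(d), 13.1 kcal/mol at B3LYP-D3(BJ)/def2-TZVP, 17.8 kcal/mol at ωB97X-D/6-311+G(d,p) and 19.2 kcal/mol at ωB97M-V/def2-TZVP. Each shift is counted against the level of the geometry. Going from B3LYP-D3(BJ)/def2-SVP to B3LYP-D3(BJ)/6-31G(d)//B3LYP-D3(BJ)/def2-SVP, in electronic energy in the gas phase, moves the barrier, counted from the reactant at its lowest located minimum, by 0.7 kcal/mol, which counts as about the same. In the same way, going from B3LYP-D3(BJ)/def2-SVP to B3LYP-D3(BJ)/def2-TZVP//B3LYP-D3(BJ)/def2-SVP, in electronic energy in the gas phase, lowers the barrier, counted from the reactant at its lowest located minimum, by 1.5 kcal/mol. Finally, going from B3LYP-D3(BJ)/def2-SVP to ωB97X-D/6-311+G(d,p)//B3LYP-D3(BJ)/def2-SVP, in electronic energy in the gas phase, raises the barrier, counted from the reactant at its lowest located minimum, by 3.2 kcal/mol.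

Where does the step lead? The step shows a -51.2 kcal/mol reaction energy in electronic energy between the minima at the two ends of the path at ωB97M-V/def2-TZVP//B3LYP-D3(BJ)/def2-SVP in the gas phase. It also shows a -56.5 kcal/mol reaction energy in electronic energy between the minima at the two ends of the path at B3LYP-D3(BJ)/def2-SVP in the gas phase. The calculation adds a -46.8 kcal/mol reaction energy in electronic energy between the separate, relaxed molecules of the two sides at ωB97M-V/def2-TZVP//B3LYP-D3(BJ)/def2-SVP in the gas phase. The blind forecast of -52.0 kcal/mol for the reaction energy in electronic energy between the separate, relaxed molecules of the two sides at ωB97M-V/def2-TZVP//B3LYP-D3(BJ)/def2-SVP in the gas phase came out 5.2 kcal/mol too low.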